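On seeing the two reactants, `CO` and `CN(O)N=O`, the forecaster thought of an exchange within a small ring of reacting atoms. The labelled reaction is `C[OH:5].C[N:2](O)[N:9]=O>>C[NH:2]O.C[O:5][N:9]=O`. Read off the drawing, the nitroso group at N9 is bonded to N2 in the reactant and to O5 in the product, while H5 is bonded to O5 in the reactant and to N2 in the product. Four bonds change: N2-H5 forms, N9-O5 forms, O5-H5 breaks, N2-N9 breaks. The reacting atoms N2, N9, O5 and H5 form a ring of four atoms at the transition state.

The forecaster reasoned that no charged species is made and that the transition state would have to carry both transfers. It reasoned that the angles in such a ring would be uncomfortable and that overlap in the forming and breaking bonds would be poor. An exchange of this kind between neutral partners was therefore expected to be costly. The forecaster thought that the substituents would give only some relief. It reasoned that the hydroxyl group on N2 should weaken the nitrogen-nitrogen bond and that N9 should be open to approach by the alcohol oxygen. The forecaster judged that the methyl group on O5 would make the alcohol a somewhat better donor than water. From these considerations the forecaster inferred its value for the barrier.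

On the geometry, the forecaster pictured the proton roughly between its two partners, and it derived its length for N2-H5 from that. The new nitrogen-oxygen contact was expected to be long, because the forecaster thought the nitroso group would be only weakly bound to either partner at that point. The forecaster concluded that a proton in such a position should go with a central transition state.

The energies are electronic energies at B3LYP-D3/TZVP in the gas phase, each side as the set optimised it, each molecule on its own: the energies and the saddle point come from the RGD1 data set, which assigned the saddle point to this reaction with a trained classifier and reports no path followed from it at a DFT level. Ours are the bond orders (Wiberg, IAO basis) and the IAO charges, at B3LYP-D3(BJ)/def2-SVP on the set's geometries.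

The discussion turns to the geometry of the saddle point, beginning with the proton. In the optimised structure one finds N2-H5 at 1.15 Å at the transition state and O5-H5 at 1.35 Å. On the length of the new bond to hydrogen, the forecast of 1.30 Å for N2-H5 came out 0.15 Å too long, which counts as a hit. The nitroso nitrogen is described by N9-O5 at 2.09 Å and N2-N9 at 1.96 Å. The forecast of 1.90 Å for N9-O5 came out 0.19 Å too short.

The bond orders describe the same picture in another currency. For the two forming bonds, the bond order of N9-O5 at the transition state, 0.36, is smaller than that of N2-H5, 0.58. For the two breaking bonds, the bond order of O5-H5 at the transition state, 0.31, is smaller than that of N2-N9, 0.49. Expressed as shares of each bond's change between reactant and product, N2-H5 stands at 64% of its change in bond order at the transition state, and O5-H5 stands at 65% of its change in bond order. The analysis adds that O5-H5 and N2-H5 are about equally far along at the transition state. For the nitroso group, N9-O5 stands at 34% of its change in bond order at the transition state, and N2-N9 stands at 60% of its change in bond order. Between the two forming bonds, at the transition state, N9-O5 is less advanced than N2-H5. What these shares show is limited to the one structure at the saddle point. Over all of them, on average the four forming and breaking bonds stand at 56% of their change in bond order at the transition state, and the analysis assigns a synchronicity of 0.87 at the transition state. Regarding the position of the saddle point between the two sides, the blind forecast that the transition state would be central holds: the transition state is central.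

The energies remain. The two sides are separated by a reaction energy that comes to 14.7 kcal/mol. For the back reaction the calculation has a 17.2 kcal/mol reverse barrier above the separate products. In the forward direction the data set gives a 31.9 kcal/mol barrier above the separate reactants. Here the blind forecast of 35.0 kcal/mol for the barrier came out 3.1 kcal/mol too high. A second calculation, at the more reliable ωB97M-V/def2-TZVP//B3LYP-D3(BJ)/def2-SVP and with each molecule at its lowest located minimum, gives this step a forward barrier of 43.1 kcal/mol.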